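How high is the barrier of this step? Good question, and we answer it from the drawing, so let us read that first.

`[Pd:1]<-1(<-[CH:3](=[CH2:2]1)C(OC)=O)(<-[P:5](C1CCCCC1)(C1CCCCC1)C1CCCCC1)([Br:6])[c:4]1cccc2c1C[C@@H](CC2)C[C@H]1CN=CN1>>[Pd:1]1([Br:6])(<-[c:4]2(cccc3c2C[C@@H](CC3)C[C@@H]2NC=NC2)[CH2:2][C@@H:3]1C(=O)OC)<-[P:5](C1CCCCC1)(C1CCCCC1)C1CCCCC1`

Behind energies and geometries stands OrbMol v2 (a neural network potential). Start with the atoms around the metal. C2 is the terminal methylene of the alkene, and C3, its partner, carries a methyl ester. C4 belongs to a benzene ring fused to a six-membered ring, and a side chain on that ring ends in an imidazoline ring. The drawing shows an insertion of an alkene into a bond between palladium and an aryl carbon. At the start Pd1 bears tricyclohexylphosphine and bromide. In the drawing C4-C2 forms while Pd1-C2 breaks and Pd1-C4 loosens. In the end form C2 is a methylene between C3 and C4, and C3 is bonded to Pd1 and still carries the ester. C4 stays on Pd1 at the end in a looser hold, drawn as an arrow.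

The drawing leaves two things open, and you can put them as questions. Which ligand stands across from which? At the start C4 stands across Pd1 from Br6, at the end C3 from P5, and no rearranged form was calculated. Does the alkene have to turn before it can meet C4? The alkene starts in the plane of the other ligands, so no turn from an upright form is in the barrier.

How does the shape run from start to end? Follow the new bond first. At the saddle point C4-C2 reads 1.99 Å; it is 2.69 Å in the first minimum and 1.52 Å in the second minimum. C3-C2 moves from 1.35 Å in the first minimum to 1.41 Å at the transition state and to 1.52 Å in the second minimum. Now look at the metal. In the first minimum Pd1-C4 is 2.05 Å, at the saddle point 2.15 Å. In the first minimum Pd1-C2 is 2.42 Å, at the saddle point 2.37 Å, in the second minimum 2.74 Å. At the saddle point Pd1-C3 is 2.13 Å, in the second minimum 2.05 Å. At the saddle point Pd1-P5 stands at 2.37 Å; it is 2.31 Å in the first minimum and 2.45 Å in the second minimum. Pd1-Br6 goes from 2.53 Å through 2.48 Å in the transition state to 2.44 Å.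

OrbMol v2 aims to copy ωB97M-V/def2-TZVPD; a small network trained at this level on like steps corrected the electronic energies. Now we can return to your question. Barriers count from the starting form, in gas-phase electronic energy. The step has a barrier that comes to 9.6 kcal/mol. The barrier comes from a single starting conformer. The end lies 9.3 kcal/mol below the start.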